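The 3,5-difluorophenyl member is drawn as `[CH:5]#[N+:1][NH-:3].Fc1cc(F)cc([C:8]#[N:6])c1>>Fc1cc(F)cc(-[c:8]2[nH:3][n:1][cH:5][n:6]2)c1`, and the trifluoromethyl member as `[CH:5]#[N+:1][NH-:3].FC(F)(F)[C:8]#[N:6]>>FC(F)(F)[c:8]1[nH:3][n:1][cH:5][n:6]1`. The two reactions shown share their class: either one, taken from left to right as drawn, is a 1,3-dipolar cycloaddition of a nitrile imine to a cyano group.

Both reactions share one molecule on the left-hand side, the nitrile imine `[CH:5]#[N+:1][NH-:3]`, in which C5 is triply bonded to N1 and N1 is joined to N3, with a positive formal charge on N1 and a negative one on N3. Beside it stands a molecule with a cyano group, C8 triply bonded to N6: `Fc1cc(F)cc([C:8]#[N:6])c1` in the 3,5-difluorophenyl member and `FC(F)(F)[C:8]#[N:6]` in the trifluoromethyl member. The right-hand side of each reaction is a single neutral molecule, `Fc1cc(F)cc(-[c:8]2[nH:3][n:1][cH:5][n:6]2)c1` for the 3,5-difluorophenyl member and `FC(F)(F)[c:8]1[nH:3][n:1][cH:5][n:6]1` for the trifluoromethyl member, built on a ring of five atoms: C8, N3, N1, C5 and N6, in that sequence around the ring. The right-hand side has two bonds that the left-hand side has not, C5-N6 and N3-C8. Gone are the two triple bonds and the two formal charges, while C5-N1 and N6-C8 remain as bonds of the ring. The one group changed from member to member, 3,5-difluorophenyl or trifluoromethyl, is bonded directly to C8, an atom whose bonds change. On the left-hand side it sits on the carbon of the cyano group, and on the right-hand side on the ring carbon between N3 and N6.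

Two reaction energies within 1.0 kcal/mol of each other are too close to call; otherwise the more negative one is named as the lower; the level B3LYP-D3(BJ)/def2-SVP and the gas phase are common to the four reaction energies; right-hand side less left-hand side, taken between the separate, relaxed molecules of the two sides: that is either member's reaction energy; structures are not part of the comparison: reactants and products are those of B3LYP-D3(BJ)/def2-SVP, and so are the harmonic frequencies; the conditions behind a free energy are an ideal gas at 1 atm for each molecule, and 298.15 K; two molecules end as one in both reactions: translation and rotation are given up for vibration, a loss of entropy that the free energy counts and the electronic energy does not. The 3,5-difluorophenyl member has a reaction energy of -84.5 kcal/mol in electronic energy, the trifluoromethyl member one of -90.4 kcal/mol; the two differ by 5.9 kcal/mol, with the trifluoromethyl member the lower. In free energy the reaction energy of the 3,5-difluorophenyl member is -66.2 kcal/mol and that of the trifluoromethyl member -72.4 kcal/mol; the trifluoromethyl member's reaction energy is the lower of the two, by 6.2 kcal/mol. Run the trifluoromethyl member's reaction forwards and the 3,5-difluorophenyl member's backwards, on paper: the energy of that exchange is the trifluoromethyl member's reaction energy less the 3,5-difluorophenyl member's. On going from electronic energy to free energy the reaction energy of the 3,5-difluorophenyl member shifts by +18.3 kcal/mol, the one of the trifluoromethyl member by +18.0 kcal/mol; the difference was -5.9 kcal/mol and becomes -6.2 kcal/mol: a change of 0.3 kcal/mol. Within the class (30 counted pairs from 34 reactions), by size, reaction energies shift by 19.2 kcal/mol in the median and differences change by 0.4 kcal/mol; eight in ten differences change by no more than 1.1 kcal/mol; ranking is possible in electronic energy for 20 pairs: in free energy the ranking comes out the same in 19, opposite in none, too close to call in 1; that count includes this pair. If the pair is a new one of this class, the difference in electronic energy is kept as the estimate in free energy, with 1.1 kcal/mol either way covering eight cases out of ten; of the 20 ranked pairs the ranking survives in 19; for a single reaction energy the median shift is 19.2 kcal/mol, two times the difference's 0.4 kcal/mol or more; agreement between the two settings is counted; the accuracy of the harmonic treatment is a separate matter. In this pair the difference changes by 0.3 kcal/mol, within the rule's 1.1 kcal/mol; the trifluoromethyl member stays the lower member, in electronic energy and in free energy.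

How often such an estimate holds was counted on some computed cases of the class; for further cases it may hold less often.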